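At the reactant end of the path stands one molecule, `[H]/N=[CH:9]/[O:5][C:7](=C)[N:1](C)O`. Its centre is C7, a carbon that carries a terminal methylene group by a double bond, the oxygen O5 and the nitrogen N1. N1 bears a methyl group and a hydroxyl group. O5 leads on to C9, the carbon of an imine unit whose nitrogen holds a hydrogen.

The products are `[H]/N=[CH:9]/[N:1](C)O` and `C=[C:7]=[O:5]`. Reading the two sides against each other gives the list of changes. N1-C9 forms. C9-O5 breaks. N1-C7 breaks. C7 and O5 stay joined, and in the drawn product C7-O5 rises to a double bond. The imine carbon thus passes from oxygen to nitrogen, and what remains of the old centre leaves as the second product.

Which atoms take part at the saddle point? N1, C7, O5 and C9, and the reacting atoms form a ring of four atoms there.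

Three things are open. Where on the path does the transition state lie? Do the three bonds change as a group or one after another? How high is the barrier?

Two conventions come before any value. For the bonds, by bond order is meant the Wiberg bond order in the IAO basis. For the energies, energies are given in electronic energy at B3LYP-D3(BJ)/def2-SVP in the gas phase, unless something else is named, and a barrier is counted from the minimum at the reactant end of the path.

The walk begins with the contact between N1 and C9, which are unbonded in the drawn reactant, and with the two bonds that are to break. In the calculation, at 25% of the stretch of the path in which the bonds change the electronic energy at B3LYP-D3(BJ)/def2-SVP in the gas phase is 25.7 kcal/mol above the minimum at the reactant end of the path, with N1-C9 at 2.04 Å (bond order 0.20), C9-O5 at 1.47 Å (0.85), N1-C7 at 1.42 Å (0.99).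

Where is the top of the path? The computed profile shows that the transition state lies at 42% of the stretch of the path in which the bonds change. By the measure of the bonds themselves, judged by how far the bond changes have come, the transition state is early.

How do the exchange partners at C9 stand toward each other? C9 gives up O5 and takes N1, and the calculation finds that along the path C9-O5 and N1-C9 change together.

What of the remaining bond, the one that still ties N1 to the departing fragment? Here along the path N1-C9 changes before N1-C7. Its own midpoint is marked separately: N1-C7 reaches half of its change at 73% of the stretch of the path in which the bonds change.

How high is the climb? The path's own saddle point gives a 37.6 kcal/mol barrier in electronic energy above the minimum at the reactant end of the path at B3LYP-D3(BJ)/def2-SVP in the gas phase. A single-point energy on the same geometry yields a 37.7 kcal/mol barrier in electronic energy above the minimum at the reactant end of the path at ωB97M-V/def2-TZVP//B3LYP-D3(BJ)/def2-SVP in the gas phase.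

What is left to look at is the product end, where the two fragments are to be told apart: the distance from C9 to O5, the distance from N1 to C7, and the new bond at N1. In the optimised path, at 100% of the stretch of the path in which the bonds change the electronic energy at B3LYP-D3(BJ)/def2-SVP in the gas phase is 4.4 kcal/mol above the minimum at the reactant end of the path, with N1-C9 at 1.40 Å (bond order 1.08), C9-O5 at 2.81 Å (0.00), N1-C7 at 2.35 Å (0.12).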